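`CS[C:9](=[S:2])[O:1][CH2:6][CH2:3]C(=O)C(F)(F)F>>CS[C:9]([SH:2])=[O:1].O=C(C(F)(F)F)[CH:3]=[CH2:6]`

`CS[C:9](=[S:2])[O:1][CH2:6][CH2:3]CC#N>>CS[C:9]([SH:2])=[O:1].N#CC[CH:3]=[CH2:6]`

The pair shown is made of two reactions of a single class: each time, from left to right as drawn, a Chugaev elimination.

The trifluoroacetyl member carries a trifluoroacetyl group on C3 where the cyanomethyl member carries a cyanomethyl group; that is the single change between the two. On the left-hand side of each reaction stands one molecule: C9 bears a methylthio group, a doubly bonded S2 and O1, and O1 leads through C6 to C3, which holds H3. On the right-hand side stand two molecules. One is the same in both members: C9 with its methylthio group, doubly bonded to O1 and singly bonded to S2, which carries the former H3. The other is an alkene with C3 and C6 as its doubly bonded carbons. The right-hand side has an H3-S2 bond that the left-hand side lacks, and the C3-H3 and C6-O1 bonds are gone. C3-C6 rises to a double bond, O1-C9 rises to a double bond, and C9-S2 drops to a single bond. On both sides the changed group stands on C3, an atom whose bonds change. In the trifluoroacetyl member the carbonyl carbon of the group is the atom bonded to C3. In the cyanomethyl member a methylene carbon is bonded to C3, and the cyano group stands one carbon away from C3.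

Reaction energies are ranked with their signs, the more negative being the lower, and not ranked at 1.0 kcal/mol or less apart; right-hand side less left-hand side, taken between the separate, relaxed molecules of the two sides: that is either member's reaction energy; the four numbers rest on the structures optimised at B3LYP-D3(BJ)/def2-SVP, on which the harmonic frequencies are computed at the same level; the level B3LYP-D3(BJ)/def2-SVP and the gas phase are common to the four reaction energies; the conditions behind a free energy are an ideal gas at 1 atm for each molecule, and 298.15 K; two product molecules have more free motion than the one reactant had, and only the free energy counts that gain of entropy. The trifluoroacetyl member has a reaction energy of 13.6 kcal/mol in electronic energy, the cyanomethyl member one of 16.0 kcal/mol: a difference of 2.4 kcal/mol, and the trifluoroacetyl member lies lower. For the reaction energy in free energy the calculation returns -3.9 kcal/mol for the trifluoroacetyl member and -2.4 kcal/mol for the cyanomethyl member: the trifluoroacetyl member is lower in reaction energy by 1.5 kcal/mol. The cyanomethyl member's reaction energy less the trifluoroacetyl member's equals the energy of an exchange on paper, in which the cyanomethyl member's reaction runs forwards and the trifluoroacetyl member's backwards. Between electronic energy and free energy the shifts in reaction energy are -17.5 kcal/mol for the trifluoroacetyl member, -18.4 kcal/mol for the cyanomethyl member; the difference reads +2.4 kcal/mol in electronic energy and +1.5 kcal/mol in free energy and so changes by 0.9 kcal/mol. From 141 reactions of this class 124 pairs were formed and counted: signs aside, the median is 18.4 kcal/mol for a reaction energy's shift and 0.6 kcal/mol for a difference's change, and 1.0 kcal/mol bounds the change in eight pairs out of ten; ranking is possible in electronic energy for 96 pairs: in free energy the ranking comes out the same in 85, opposite in none, too close to call in 11; this pair was itself counted for the class. For a pair of the class that was not counted, take the difference in free energy to be its value in electronic energy: within 1.0 kcal/mol of that value eight times out of ten; the ranking is kept in 85 of 96 ranked pairs; a difference changes by 0.6 kcal/mol in the median, a reaction energy on its own shifts by 18.4 kcal/mol: at least twice as much; the counts compare one setting with the other and give no verdict on the harmonic treatment. The rule, applied to this pair, misses by 0.9 kcal/mol, within the 1.0 kcal/mol allowed; the ranking is the same both times: the trifluoroacetyl member lies lower in electronic energy and in free energy.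

How often such an estimate holds was counted on some computed cases of the class; for further cases it may hold less often.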